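`Br[C:6]([CH:8]=[C:9]=[O:10])=[O:5].[CH2:4]=[O:2]>>Br[C:6]1=[CH:8][C:9](=[O:10])[O:2][CH2:4][O:5]1`

`FC(F)(F)c1ccc([C:6]([CH:8]=[C:9]=[O:10])=[O:5])cc1.[CH2:4]=[O:2]>>FC(F)(F)c1ccc([C:6]2=[CH:8][C:9](=[O:10])[O:2][CH2:4][O:5]2)cc1`

Taken from left to right as drawn, the one reaction is a [4+2] cycloaddition of an alpha-oxoketene with a carbonyl compound to a 1,3-dioxin-4-one and so is the other.

One change separates the two structures: on C6 the bromo member carries a bromine atom, and the 4-(trifluoromethyl)phenyl member carries a 4-(trifluoromethyl)phenyl group. Left-hand side of each reaction: two molecules. One is the alpha-oxoketene, an open chain running O5, C6, C8, C9, O10. The other is the carbonyl compound, with C4 as a methylene end double-bonded to O2. Right-hand side of each: one molecule, a six-membered ring made up of C6, C8, C9, O2, C4 and O5, with O10 outside the ring as a carbonyl oxygen on C9.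

Two bonds are new on the right: O5-C4 and C9-O2. No pair of atoms bonded on the left is separated on the right. O5-C6 drops to a single bond, C8-C9 drops to a single bond, and C4-O2 drops to a single bond. C6-C8 rises to a double bond.

The varied group sits directly on C6, one of the atoms whose bonds change, on both sides. On the left C6 is the carbonyl carbon of the chain; on the right it is a ring carbon between O5 and C8. In the 4-(trifluoromethyl)phenyl member, the trifluoromethyl group itself stands across the benzene ring from the carbon attached to C6, away from the atoms whose bonds change.

A reaction energy is, for both members, the difference between the separate, relaxed molecules of the two sides, left-hand side subtracted from right-hand side; what is compared throughout is the electronic reaction energy at B3LYP-D3(BJ)/def2-SVP; reactants and products keep their gas-phase structures, and the solvent model is applied to these in a single-point calculation; reaction energies are ranked with their signs, the more negative being the lower, and not ranked at 1.0 kcal/mol or less apart.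

In the gas phase the reaction energy of the bromo member is -23.9 kcal/mol and that of the 4-(trifluoromethyl)phenyl member -36.7 kcal/mol: a difference of 12.8 kcal/mol, and the 4-(trifluoromethyl)phenyl member lies lower.

In a conductor-like polarizable continuum model of acetonitrile the bromo member shows a reaction energy of -23.2 kcal/mol, the 4-(trifluoromethyl)phenyl member one of -35.8 kcal/mol: a difference of 12.6 kcal/mol, and the 4-(trifluoromethyl)phenyl member lies lower.

The difference, the 4-(trifluoromethyl)phenyl member's reaction energy less the bromo member's, is itself a reaction energy: that of a formal exchange, the 4-(trifluoromethyl)phenyl member's reaction run forwards and the bromo member's run backwards.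

The shifts from the gas phase to the conductor-like model of acetonitrile are +0.7 kcal/mol (the bromo member) and +0.9 kcal/mol (the 4-(trifluoromethyl)phenyl member); with its sign, the difference is -12.8 kcal/mol before and -12.6 kcal/mol after the change, 0.2 kcal/mol apart.

For 824 pairs from 468 reactions of the class, this change of medium shifts a reaction energy by 1.7 kcal/mol and the difference within a pair by 0.5 kcal/mol, median sizes; in eight pairs out of ten the difference changes by at most 1.1 kcal/mol; a lower member can be named in the gas phase in 551 pairs: in the conductor-like model of acetonitrile the same member is lower in 502, the other in 1, and the call is too close in 48; that count includes this pair.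

In the case of one more pair from this class, the difference in the gas phase serves as the estimate in the conductor-like model of acetonitrile, to within 1.1 kcal/mol eight times out of ten; of the 551 ranked pairs the ranking survives in 502; one reaction energy alone shifts by 1.7 kcal/mol in the median, at least double the 0.5 kcal/mol of a difference; what is measured is the change of medium, not the error of the continuum model.

Carried over unchanged, this pair's difference would be off by 0.2 kcal/mol, within the 1.1 kcal/mol allowed; the ranking is the same both times: the 4-(trifluoromethyl)phenyl member lies lower in the gas phase and in the conductor-like model of acetonitrile.

How often such an estimate holds was counted on some computed cases of the class; for further cases it may hold less often.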